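`[H]/N=[C:1](\[N:3]=[C:4](\C)[C:8]#[N:6])[CH2:5]O`

Study note on a carbon shift across a chain. C1 carries three groups: a double-bonded nitrogen with its hydrogen, the hydroxymethyl group through its carbon C5, and N3. N3 is double bonded to C4, and C4 carries a methyl group and the cyano group, whose carbon is C8 and whose nitrogen is N6. As drawn: `[H]/N=[C:1](\[N:3]=[C:4](\C)[C:8]#[N:6])[CH2:5]O>>C[C:4]1([N:3]=[C:1]=N)[N:6]=[C:8]1[CH2:5]O`. Two bonds form, C5-C8 and C4-N6, and one breaks, C5-C1. C1-N3 rises to a double bond, C4-N3 drops to a single bond, and C8-N6 drops from a triple to a double bond. C4, N6 and C8 end up in a three-membered ring, with the hydroxymethyl group now on C8.

The forecaster reasoned that N6 would be a poor nucleophile and C4 only a mildly electrophilic carbon. It expected a heavy cost for bending the linear cyano group into the ring. The step should then be strongly uphill, with a barrier above ordinary pericyclic values. The forecaster expected C4-N6 to close first. N6 arriving at C4 should drag C8 toward C5 and should build electron deficiency at C8. That should invite C5 to migrate afterward, with its old bond going and its new bond coming as one coupled event. The forecaster reasoned that a product of high energy would resemble the transition state, and it expected a late transition state with the ring largely formed. Ring closure first and the carbon shift afterward should give a path in two recognizable stages.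

Energies are given in electronic energy at B3LYP-D3(BJ)/def2-SVP in the gas phase, unless something else is named, and a barrier is counted from the minimum at the reactant end of the path. Charges are IAO charges and bond orders are Wiberg bond orders in the IAO basis. Take C5-C1, C5-C8 and C4-N6: 1% into the stretch of the path in which the bonds change, the electronic energy at B3LYP-D3(BJ)/def2-SVP in the gas phase stands at 34.4 kcal/mol above the minimum at the reactant end of the path; C5-C8 is 2.43 Å long (bond order 0.03), C4-N6 is 2.55 Å long (0.02), C5-C1 is 1.81 Å long (0.83).

Where does the transition state lie? The transition state lies at 31% of the stretch of the path in which the bonds change. The atoms to watch there are C5 and N6: 31% into the stretch of the path in which the bonds change, the electronic energy at B3LYP-D3(BJ)/def2-SVP in the gas phase stands at 85.4 kcal/mol above the minimum at the reactant end of the path; C5-C8 is 1.91 Å long (bond order 0.52), C4-N6 is 2.42 Å long (0.12), C5-C1 is 2.36 Å long (0.25). For the height of the climb the calculation gives a 93.6 kcal/mol barrier in electronic energy above the minimum at the reactant end of the path at ωB97M-V/def2-TZVP//B3LYP-D3(BJ)/def2-SVP in the gas phase. Beside it stands an 85.4 kcal/mol barrier in electronic energy above the minimum at the reactant end of the path at B3LYP-D3(BJ)/def2-SVP in the gas phase. The blind forecast of 65.0 kcal/mol for the barrier in electronic energy above the minimum at the reactant end of the path at B3LYP-D3(BJ)/def2-SVP in the gas phase was 20.4 kcal/mol too low. As for the place of the saddle point, the blind forecast that the transition state would be late does not hold: the three forming and breaking bonds have made 46% of their change in bond order at the transition state, on average: by that measure (under 40% early, over 60% late) it is central; where it lies on the way, in per cent of the stretch, is another measure. On the shape of the path: the blind forecast that the path would run in two stages does not hold: the path has a single stage.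

Do the bonds change together or one after the other? Along the path C4-N6 lags behind C5-C1, and C5-C1 is half changed at 22% of the stretch of the path in which the bonds change. Midpoints of the forming bonds: C5-C8 is half changed at 30% of that stretch, and C4-N6 is half changed at 60% of that stretch. The blind forecast that C4-N6 would change before C5-C8 along the path does not hold: along the path C4-N6 lags behind C5-C8.

Now to the C4-N6 contact: 99% into the stretch of the path in which the bonds change, the electronic energy at B3LYP-D3(BJ)/def2-SVP in the gas phase stands at 41.1 kcal/mol above the minimum at the reactant end of the path; C5-C8 is 1.49 Å long (bond order 0.98), C4-N6 is 1.73 Å long (0.76), C5-C1 is 3.24 Å long (0.00). The point at 99% of that stretch is not the path's end: its energy stands 11.1 kcal/mol above the minimum at the product end of the path. The step comes with a reaction energy of 30.0 kcal/mol in electronic energy between the minima at the two ends of the path at B3LYP-D3(BJ)/def2-SVP in the gas phase.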